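The methoxymethyl member: `COC[C:1]1=[CH:9][C@H:2](c2ccccc2)[N:7]=[N:8][CH2:4]1>>COC[C:1](/[CH:9]=[CH:2]/c1ccccc1)=[CH2:4].[N:7]#[N:8]`

The cyanomethyl member: `N#CC[C:1]1=[CH:9][C@@H:2](c2ccccc2)[N:7]=[N:8][CH2:4]1>>N#CC[C:1](/[CH:9]=[CH:2]/c1ccccc1)=[CH2:4].[N:7]#[N:8]`

Each of the two reactions drawn here, read from left to right, is a retro-Diels-Alder loss of dinitrogen from a 3,6-dihydropyridazine to a diene.

The single change of group between the two structures lies on C1: the methoxymethyl member carries there a methylene bearing a methoxy oxygen, the cyanomethyl member a methylene bearing a cyano group. Each reactant is a six-membered ring of C1, C9, C2, N7, N8 and C4, with a carbon-carbon double bond between C1 and C9 and a nitrogen-nitrogen double bond between N7 and N8. C2 carries a phenyl group and one hydrogen, and C4 is a ring methylene. In both reactions two bonds break, C2-N7 and C4-N8, and no bond forms between atoms that were previously unconnected. C9-C1 drops to a single bond. C2-C9 rises to a double bond, C1-C4 rises to a double bond, and N8-N7 rises to a triple bond. The changed group sits on C1, an atom that keeps all three of its neighbours and stands in two of the bonds that change order. C1 is next to C4, which loses its bond to N8. The link between the group and C1 is drawn single on both sides. The products in each case are dinitrogen, made of N7 and N8, and a diene: C4 is now a terminal methylene on C1, and C9 is joined by a double bond to C2, which keeps the phenyl group.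

The numbers compared are electronic energies in the gas phase; gaps of 1.0 kcal/mol or less are left uncalled; no structure is optimised anew for either level: the geometries are those of B3LYP-D3(BJ)/def2-SVP; for either member a barrier is the height above the reactant at its lowest located minimum.

At B3LYP-D3(BJ)/def2-SVP the calculation gives 6.1 kcal/mol for the methoxymethyl member and 7.5 kcal/mol for the cyanomethyl member; between the two lies a gap of 1.4 kcal/mol, the methoxymethyl member being the lower.

The methoxymethyl member comes to a barrier of 5.3 kcal/mol at B3LYP-D3(BJ)/def2-TZVP, the cyanomethyl member to one of 5.4 kcal/mol; at 0.1 kcal/mol apart the two are too close to call.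

Set against B3LYP-D3(BJ)/def2-SVP, B3LYP-D3(BJ)/def2-TZVP moves the methoxymethyl member's barrier by -0.8 kcal/mol and the cyanomethyl member's by -2.1 kcal/mol; the gap, the cyanomethyl member's barrier less the methoxymethyl member's, goes from +1.4 kcal/mol to +0.1 kcal/mol: a move of 1.3 kcal/mol.

Taking the counted pairs of the class together, 315 pairs of 253 reactions, 1.6 kcal/mol is the median size of a barrier's move and 0.3 kcal/mol that of a gap's; eight of ten gaps move by 0.7 kcal/mol or less; counted over the 144 pairs whose gap is called at B3LYP-D3(BJ)/def2-SVP: the same order at B3LYP-D3(BJ)/def2-TZVP in 123, the other order in none, too close to call in 21; the count takes in this pair too.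

Turning to a further pair of the class, the estimate of the gap at B3LYP-D3(BJ)/def2-TZVP is the gap at B3LYP-D3(BJ)/def2-SVP, to within 0.7 kcal/mol in eight cases of ten; a single barrier is another matter: its median move, 1.6 kcal/mol, is at least twice the gap's, 0.3 kcal/mol; these numbers leave aside how near either level comes to the truth.

With 1.3 kcal/mol, the move of this pair's gap lies beyond the allowance of 0.7 kcal/mol; the order of the two is called at B3LYP-D3(BJ)/def2-SVP and too close to call at B3LYP-D3(BJ)/def2-TZVP.

How often such an estimate holds was counted on some computed cases of the class; for further cases it may hold less often.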